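Student: How much does the barrier for this step depend on the level of theory?

Tutor: Let us start with the drawing and leave the energies for later: `CS(=O)(=O)[N:6]=[N+:4]=[N-:7].c1cc(C[C:1]#[CH:3])co1>>CS(=O)(=O)[n:6]1[n:4][n:7][c:1](Cc2ccoc2)[cH:3]1`. On the left, N6 carries the sulfonyl group, which in turn bears a methyl group. N6, N4 and N7 form a chain, with a formal positive charge on N4 in the middle and a formal negative charge on N7 at the end. In the other molecule, C1 and C3 are joined by a triple bond. C3 carries a hydrogen, and C1 carries a methylene group that links it to the furan ring.

The step drawn here, read from left to right, is a 1,3-dipolar cycloaddition of an azide to an alkyne.

Two bonds form, N6-C3 and N7-C1. They close a five-membered ring made of N6, N4, N7, C1 and C3. In the product the sulfonyl group is still on N6, the methylene group is still on C1, and the furan ring is drawn just as it was on the left.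

Now the open questions. How high is the saddle point above the two separated molecules? How much energy separates the two sides of the reaction? And what becomes of each number when the level changes?

The saddle point and the minima on both sides were optimised at B3LYP-D3(BJ)/def2-SVP. Every other level here is a single point on those structures, and each number below belongs to its own level.

Here the level is B3LYP-D3(BJ)/def2-SVP in the gas phase, energies are told in electronic energy and a barrier is measured from the separated molecules, save where something else is named. For this step the calculation gives a 13.5 kcal/mol barrier at B3LYP-D3(BJ)/def2-SVP in the gas phase, in electronic energy, above the separated molecules. The two sides of the reaction are separated by a reaction energy of -69.6 kcal/mol at B3LYP-D3(BJ)/def2-SVP in the gas phase, in electronic energy, between the separate, relaxed molecules of the two sides.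

What do the same structures give when the energy carries no dispersion term? Here the saddle point comes with a 19.4 kcal/mol barrier at B3LYP/def2-SVP//B3LYP-D3(BJ)/def2-SVP in the gas phase, in electronic energy, above the separated molecules. For the two sides, this level yields a reaction energy of -63.0 kcal/mol at B3LYP/def2-SVP//B3LYP-D3(BJ)/def2-SVP in the gas phase, in electronic energy, between the separate, relaxed molecules of the two sides. Put as a term of its own, at B3LYP-D3(BJ)/def2-SVP, in electronic energy, the D3(BJ) dispersion term lowers the barrier, counted from the separated molecules, by 5.9 kcal/mol.

One level remains, with another name and another basis set, once again on the same structures. What does it say about the saddle point and about the two sides? The saddle point now stands at a 19.4 kcal/mol barrier at ωB97M-V/def2-TZVP//B3LYP-D3(BJ)/def2-SVP in the gas phase, in electronic energy, above the separated molecules. The two sides are separated by a reaction energy of -67.9 kcal/mol at ωB97M-V/def2-TZVP//B3LYP-D3(BJ)/def2-SVP in the gas phase, in electronic energy, between the separate, relaxed molecules of the two sides. Set against the level of the optimisation, in electronic energy in the gas phase, the change from B3LYP-D3(BJ)/def2-SVP to ωB97M-V/def2-TZVP//B3LYP-D3(BJ)/def2-SVP raises the barrier, counted from the separated molecules, by 5.9 kcal/mol.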